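Start from what sits on the reacting atoms in `O=C1CC[N+:6](=[CH2:1])[N-:8]1.CC[C:2]#[C:7]C>>CC[C:2]1=[C:7](C)[N:8]2C(=O)CC[N:6]2[CH2:1]1`. C1 is a methylene end, carrying two hydrogens, double-bonded to N6, which has the formal plus charge. N8 has the formal minus charge and is bonded to N6 and to the carbonyl carbon of the ring. On the alkyne side, C2 bears an ethyl group and C7 a methyl group. One molecule is a five-membered ring made of N6, N8, the carbonyl carbon and two methylene carbons running back to N6, with C1 outside the ring on N6. The other is a plain five-carbon alkyne with its triple bond between C2 and C7. Two bonds form: C1-C2 joins the methylene end to the ethyl-bearing alkyne carbon, and N8-C7 joins the anionic nitrogen to the methyl-bearing one. C1-N6 drops to a single bond, and C2-C7 goes from triple to double. The product has a new five-membered ring of C1, C2, C7, N8 and N6, which shares N6 and N8 with the old ring, and both formal charges are gone.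

We have computed 30 reactions of this reaction's class ourselves and counted them into a card (the numbers of one class's reactions, counted together); as drawn, each of them is a 1,3-dipolar cycloaddition of an azomethine imine to an alkyne; all of them pair an azomethine imine with ethyne or a disubstituted alkyne. The level is ωB97M-V/def2-TZVP//B3LYP-D3(BJ)/def2-SVP in the gas phase, the energies are electronic, and a barrier counts from the separated molecules. The barriers on the card centre on a median of 11.4 kcal/mol and, for eight of ten, stay between 8.5 kcal/mol and 13.8 kcal/mol. The card's test on itself: each member is left out in turn and given the median of the others; the mean absolute error is 1.9 kcal/mol, and 53% of the estimates lie within two kcal/mol. For this reaction the estimate, the median of the other members, is 11.5 kcal/mol. 10.9 kcal/mol is the barrier from this reaction's own calculation. This barrier lies inside the span in which eight of ten of the card's barriers lie. By 0.6 kcal/mol the estimate is too high: a miss smaller than the card's mean error, 1.9 kcal/mol. At the saddle point, C1-C2: between 2.11 Å and 2.28 Å in eight of ten of the card's reactions, 2.17 Å by the card's estimate, 2.13 Å in the calculation; N8-C7: between 2.30 Å and 2.55 Å in eight of ten of the card's reactions, 2.39 Å by the card's estimate, 2.40 Å in the calculation.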